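Let us start with what you can read off the drawing: `COC(OC)[C:7](=[O:2])[CH:9]=[C:4]=[O:10].C[C:8](C(F)(F)F)=[O:6]>>COC(OC)[C:7]1=[CH:9][C:4](=[O:10])[O:6][C@@:8](C)(C(F)(F)F)[O:2]1`. Take the left-hand molecule, `COC(OC)[C:7](=[O:2])[CH:9]=[C:4]=[O:10]`. Which groups sit at its reacting atoms? C7 is a ketone carbon, double-bonded to O2, and it bears a dimethoxymethyl group: one carbon with two methoxy groups and one hydrogen. Beside it stands C9, which carries one hydrogen and is bonded to C7 and C4. C4 is the ketene carbon, double-bonded to C9 on one side and to O10 on the other, and it has no substituent of its own. Now the partner, `C[C:8](=[O:6])C(F)(F)F`. What does its carbonyl carbon bear? C8 holds a methyl group and a trifluoromethyl group, and O6 is its carbonyl oxygen.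

As drawn, from left to right, this step is a [4+2] cycloaddition of an alpha-oxoketene with a carbonyl compound to a 1,3-dioxin-4-one.

What has to happen between these atoms? Read the product, `COC(OC)[C:7]1=[CH:9][C:4](=[O:10])[O:6][C@@:8](C)(C(F)(F)F)[O:2]1`, atom by atom. Two bonds form, and each joins one molecule to the other. O2-C8 is a new bond: O2, the ketone oxygen of C7, now links C7 to C8. C4-O6 is the other new bond: O6 now links C8 to C4. Walk round the ring of the product and you pass C7, C9, C4, O6, C8 and O2, then return to C7. That makes six ring atoms.

Does any bond break as drawn? None does; the other changes are changes of bond order. O2-C7 drops to a single bond. C8-O6 drops to a single bond. C9-C4 drops to a single bond. C7-C9 rises to a double bond.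

And where do the groups end up? The dimethoxymethyl group stays on C7, which is now a ring carbon of the carbon-carbon double bond. C9 keeps its hydrogen. O10 gains no new partner. C8 now carries O2, O6, the methyl group and the trifluoromethyl group, four different groups, and the product is drawn with one configuration at this centre.

A bond's progress is the share made of its change in Wiberg bond order from end to end of the path; the energies, electronic, in the gas phase, at B3LYP-D3(BJ)/def2-SVP, count from the complex of the two partners. The step has a barrier of 7.7 kcal/mol and a reaction energy of -20.1 kcal/mol. The saddle point in numbers: O2-C8 2.05 Å (bond order 0.24) and C4-O6 2.05 Å (bond order 0.22). There the two forming bonds have come 24% of their way on the mean; in its class, 91 steps computed alike, the median is 24% and eight of ten lie between 21% and 31%: this step lies inside that span. Cut in two at their median reaction energy, -23.1 kcal/mol, these steps part so: the more downhill half has its saddle points at a median of 23%, the other half at 27%: in this class the bonds have come less far at the saddle points of the more downhill steps; this step is of the less downhill half. Taken class by class, 116 classes computed alike: the classes' saddle points lie at a median of 27% in the third with the most downhill median reaction energies (-107.7 kcal/mol to -31.9 kcal/mol), 40% in the middle third, 51% in the third at the uphill end (-6.0 kcal/mol to +37.8 kcal/mol); this step's class, at -23.1 kcal/mol, belongs to the middle third; for related steps textbooks know this direction, the more downhill the earlier the saddle point, as the Hammond postulate. Within 7 points of the median of this step's class: there lie eight of ten or more of its steps, and so much a next step of the class has to allow for; less far the more downhill that next step is.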